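Which groups sit at the reacting atoms of this step, `N#[C:7][CH2:5]/[C:8](O)=[N:9]/O>>N#[C:7][N:9](O)[C:8](O)=[CH2:5]`? By its class are meant the steps of two public data sets, computed anew, that share its pattern of bonds formed, broken and changed in order between the same elements.

What does the reactant carry? In `N#[C:7][CH2:5]/[C:8](O)=[N:9]/O` the methylene carbon C5 bears two hydrogens, the cyano carbon C7 and the carbon C8. C8 bears a hydroxyl group and has a double bond to N9, and N9 bears a second hydroxyl group. C7 has a triple bond to a nitrogen that carries no label and takes no part in the bond changes. The molecule is neutral as drawn and holds no ring.

How are the two atoms of the new bond placed in the reactant? C7 and N9 are not bonded to each other. Between them lie C5 and C8, on a path of three bonds from C7 to N9.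

Which bonds change? The cyano group leaves C5 and ends on N9. C5-C7 breaks, and N9-C7 forms in the same step. C5-C8 rises to a double bond, and C8-N9 drops to a single bond. Both hydroxyl groups stay on the atoms that bear them in the reactant, and no hydrogen changes its place.

What shape do the reacting atoms take at the saddle point? C5, C7, N9 and C8 form a ring of four atoms there, with C7 between C5 and N9.

What is new in the product? In `N#[C:7][N:9](O)[C:8](O)=[CH2:5]` N9 bears the cyano group, its hydroxyl group and C8. C8 bears its hydroxyl group and has a double bond to C5, which is now a terminal methylene carbon. The product is an isomer of the reactant, neutral as drawn and with no ring.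

Barriers from the minimum at the reactant end of the path, in electronic energy, in the gas phase, on geometries optimised at B3LYP-D3(BJ)/def2-SVP. 77.5 kcal/mol at M06-2X/def2-TZVP, 77.4 kcal/mol at ωB97M-V/def2-TZVP: this step's barrier moves by -0.1 kcal/mol between the two. The class's own record, 282 steps computed alike: a median move of -0.1 kcal/mol, eight of ten from -0.8 kcal/mol to +1.0 kcal/mol: this step lies inside that span. The class's median move, -0.1 kcal/mol, is small: what counts on a next step of this class computed alike is the allowance: the barrier at M06-2X/def2-TZVP with the median added came within 1.1 kcal/mol of the barrier at ωB97M-V/def2-TZVP in eight of ten or more of these steps. On this step itself 77.5 kcal/mol with the median added gives 77.4 kcal/mol, 0.0 kcal/mol from the 77.4 kcal/mol at ωB97M-V/def2-TZVP: within that allowance; with nothing added the two barriers lie 0.1 kcal/mol apart; this step is itself among the 282 steps counted.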